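`C[CH:1]=[C:4]=O.C1C[CH:5]=[CH:9]1>>C[C@H:1]1[C:4](=O)[C@H:9]2CC[C@@H:5]12` is the whole reaction with its labels. As drawn, a methyl-substituted ketene meets the double bond of a four-membered carbocycle, and the product is a cyclobutanone fused to that ring. C1-C5 forms and C4-C9 forms; C1-C4 drops to a single bond and C9-C5 drops to a single bond. To name the two molecules, partner A is `C[CH:1]=[C:4]=O`, which bears C1 and C4, and partner B is `[CH:5]1=[CH:9]CC1`, which bears C5 and C9. In the calculation, at the reactant end of the path the two partners lie side by side in one complex.

Bond by bond, the Wiberg order (IAO basis, at B3LYP-D3(BJ)/def2-SVP) at the reactant end of the path, then at the transition state, then at the product end: C1-C5 0.00, 0.25, 0.97; C4-C9 0.00, 0.60, 0.95; C1-C4 1.73, 1.42, 0.95; C9-C5 1.90, 1.26, 0.97.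

C4-C9 joins the carbonyl carbon of the ketene to one alkene carbon of the ring, and C1-C5 joins the methyl-bearing carbon to the other alkene carbon. For these two new bonds, at the transition state C4-C9, which forms, has gone through 63% of its change in bond order, the most among the bonds that form or break, and C1-C5, which forms, through 26%, the least.

The IAO charges on the labelled atoms, at B3LYP-D3(BJ)/def2-SVP, in e, again at the reactant end of the path, the transition state and the product end: C1 -0.35, -0.24, -0.16; C4 0.42, 0.32, 0.38; C9 -0.15, -0.15, -0.18; C5 -0.14, -0.03, -0.11.

C4 is the middle carbon of the ketene, held between the oxygen and C1. The computed charges show that on the way to the transition state C4 has become more negative by 0.10 e: the largest such shift among the labelled atoms. C1 carries the methyl group and one hydrogen, and C5 is the ring alkene carbon that bonds to it. For this pair, on the way to the transition state C1 and C5 have become more positive by 0.11 e and 0.11 e: the two largest such shifts among the labelled atoms. The cyclobutene ring counts here as one unit, with its two methylene groups included: partner B as a whole bears a net charge of +0.23 e at the transition state: it has given up that much negative charge to the other partner.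

Reactant end of the path, transition state, product end: in that order, the sum of the Wiberg orders of the changing bonds that end at one atom: C4 (C4-C9 and C1-C4): 1.73, 2.02, 1.90, the transition state's the highest of the three; C1 (C1-C5 and C1-C4): 1.73, 1.67, 1.92, the transition state's neither the lowest nor the highest of the three by as much as 0.10; C5 (C1-C5 and C9-C5): 1.90, 1.51, 1.94, the transition state's the lowest of the three.

For the ketene and the ring alkene to reach the transition state, the calculation gives a 34.8 kcal/mol barrier in electronic energy above the separated molecules at ωB97M-V/def2-TZVP//B3LYP-D3(BJ)/def2-SVP in the gas phase.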